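The reactant end of the path holds two molecules with no bond between them, and the step as drawn is `CC/[CH:6]=[N+:4](/C)[O-:2].CN(C)[CH:1]=[CH2:7]>>CC[C@H:6]1[N:4](C)[O:2][CH2:7][C@@H:1]1N(C)C`. The step drawn here, read from left to right, is a 1,3-dipolar cycloaddition of a nitrone to an alkene.

In the nitrone, C6 carries an ethyl group and a hydrogen and is double-bonded to N4. N4 carries a methyl group and the formal positive charge, and O2, bound to N4, carries the formal negative charge. In the alkene, C1 carries the dimethylamino group and is double-bonded to C7, a methylene end. The drawn product is a ring of five atoms in which C6 is bound to N4, N4 to O2, O2 to C7, C7 to C1 and C1 to C6. The nitrone brings three of these ring atoms, C6, N4 and O2, and the alkene brings two, C1 and C7. The ethyl group stays on C6 and the dimethylamino group stays on C1, and both ring carbons have a defined configuration in the product as drawn. The formal charges on N4 and O2 are gone there.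

Two bonds form, C6-C1 and O2-C7. Each joins an end of the nitrone's three-atom unit to an end of the alkene's two-atom unit. C6-N4 drops to a single bond, and C1-C7 drops to a single bond. The path followed here has an endo transition state, with the dimethylamino group as the reference group.

Numbers now enter, and they need a convention. Unless the sentence names something else, read every energy as electronic energy at B3LYP-D3(BJ)/def2-SVP in the gas phase and every barrier as measured from the complex of the two partners. Charges are IAO charges and bond orders are Wiberg bond orders in the IAO basis.

The two distances to watch are C6-C1 and O2-C7. 3% into the stretch of the path in which the bonds change, the electronic energy at B3LYP-D3(BJ)/def2-SVP in the gas phase stands at 13.6 kcal/mol above the complex of the two partners; C6-C1 is 2.70 Å long (bond order 0.05), O2-C7 is 2.59 Å long (0.06).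

Where does the transition state lie? 53% of the stretch of the path in which the bonds change lies before the transition state.

How high is it? The optimised saddle point carries a 26.3 kcal/mol barrier at B3LYP-D3(BJ)/def2-SVP in the gas phase, in electronic energy, above the complex of the two partners. Beside it, the calculation has a 28.4 kcal/mol barrier at ωB97M-V/def2-TZVP//B3LYP-D3(BJ)/def2-SVP in the gas phase, in electronic energy, above the complex of the two partners.

How far have the two forming bonds come at that place, counted by bond order? Early or late is judged here by the bond orders: on average the two forming bonds have come 42% of their way at the transition state (early under 40%, late over 60%), which makes it central; the place on the way, in per cent of the stretch, is a second measure. The path runs in one stage.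

At the saddle point the atoms to look at are again C6 and C1, and O2 and C7. 53% into the stretch of the path in which the bonds change, the electronic energy at B3LYP-D3(BJ)/def2-SVP in the gas phase stands at 26.3 kcal/mol above the complex of the two partners; C6-C1 is 2.15 Å long (bond order 0.42), O2-C7 is 2.07 Å long (0.39). From the point at 53% of that stretch the energy has 37.5 kcal/mol yet to fall to the minimum at the product end of the path. The calculation gives a -11.2 kcal/mol reaction energy at B3LYP-D3(BJ)/def2-SVP in the gas phase, in electronic energy, between the minima at the two ends of the path.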